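`CC[N+:8](=[CH2:6])[O-:9].C/[CH:7]=[N:4]/C`

The ring of atoms in which the bonds change has five members, C6, N8, O9, N4 and C7, and the reaction as drawn carries their labels: `CC[N+:8](=[CH2:6])[O-:9].C/[CH:7]=[N:4]/C>>CC[N:8]1[CH2:6][C@@H:7](C)[N:4](C)[O:9]1`.

In `[CH2:6]=[N+:8]([O-:9])CC`, C6 is a methylene end joined by a double bond to N8. N8 carries an ethyl group and a formal positive charge, and O9, bonded to N8, carries the formal negative charge. In `C/[CH:7]=[N:4]/C`, a double bond joins C7 and N4, with a methyl group on C7 and another on N4. Reading across the arrow, C6 meets C7 and O9 meets N4, so two new bonds close the ring: C6-C7 and O9-N4. C6-N8 drops to a single bond, and C7-N4 drops to a single bond. In `CC[N:8]1[CH2:6][C@@H:7](C)[N:4](C)[O:9]1` the ring runs N8, C6, C7, N4, O9 and back to N8, with the ethyl group on N8 and methyl groups on C7 and N4.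

As drawn, from left to right, this step is a 1,3-dipolar cycloaddition of a nitrone to an imine. This way round is computed here as a rival to the other one; whether partners of these two kinds take it in an experiment is not said here.

Two things stand open for the path: where its transition state lies, and how high that point stands. Energies and bond orders carry the account from here. Barriers are counted from the complex of the two partners; unless something else is named they are given in electronic energy, in the gas phase, at B3LYP-D3(BJ)/def2-SVP. This step's numbers are for its exo transition state. The bond orders are of Wiberg's kind, in the IAO basis.

The pairs to look at are C6 with C7 and O9 with N4, the atoms joined by the two new bonds. 25% into the stretch of the path in which the bonds change, the electronic energy at B3LYP-D3(BJ)/def2-SVP in the gas phase stands at 21.6 kcal/mol above the complex of the two partners; C6-C7 is 2.28 Å long (bond order 0.18), O9-N4 is 2.39 Å long (0.11).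

Where on the path does the transition state lie? In the calculation, the transition state comes at 51% of the stretch of the path in which the bonds change.

How far have the bond changes come at that point? Judged by how far the bond changes have come at the transition state, 47% on average (under 40% early, over 60% late), the transition state is central; the per cent of the stretch says where it lies on the way, which is another measure.

How high does the transition state stand? The calculation gives a 29.8 kcal/mol barrier in electronic energy above the complex of the two partners at B3LYP-D3(BJ)/def2-SVP in the gas phase. Beside it stands a 33.0 kcal/mol barrier in electronic energy above the complex of the two partners at ωB97M-V/def2-TZVP//B3LYP-D3(BJ)/def2-SVP in the gas phase. The path has a single stage.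

The path goes on past the transition state. The bonds to look at are again C6-C7 and O9-N4. 74% into the stretch of the path in which the bonds change, the electronic energy at B3LYP-D3(BJ)/def2-SVP in the gas phase stands at 25.0 kcal/mol above the complex of the two partners; C6-C7 is 1.64 Å long (bond order 0.85), O9-N4 is 1.96 Å long (0.56). At 74% of that stretch the path is not yet at its end: the energy there lies 12.3 kcal/mol above the minimum at the product end of the path. The calculation finds a reaction energy of 12.7 kcal/mol in electronic energy between the minima at the two ends of the path at B3LYP-D3(BJ)/def2-SVP in the gas phase.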